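`CC(C)[N:6]=[N+:8]=[N-:9].Clc1cccc([C:3]#[N:5])c1`

Both reactions start from the same azide, `CC(C)[N:6]=[N+:8]=[N-:9]`, and both send it onto the triple bond of a nitrile. The azide carries an isopropyl group on N6, N8 stands in the middle of the chain, and N9 is its free end. On the nitrile side, the atoms that react are C3 and N5. The whole change, for the 3-chlorophenyl member, is drawn as `CC(C)[N:6]=[N+:8]=[N-:9].Clc1cccc([C:3]#[N:5])c1>>CC(C)[n:6]1[n:8][n:9][n:5][c:3]1-c1cccc(Cl)c1`. Two bonds form, N6-C3 and N9-N5, and a ring of five atoms closes, made up of N6, N8, N9, N5 and C3.

The one thing that differs is the group on C3. The nitrile `[N:5]#[C:3]c1cccc(Cl)c1` has a 3-chlorophenyl group there, with the ring carbon joined directly to C3. The nitrile `COC[C:3]#[N:5]` has a methoxymethyl group there, with a methylene between C3 and the oxygen. Either way, the group sits on an atom that gains a bond, and the azide and N5 stay as they were.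

What does this swap do to the barrier? Does the transition state look any different? For the energies, the level is ωB97M-V/def2-TZVP//B3LYP-D3(BJ)/def2-SVP in the gas phase, the energies are given in electronic energy and a barrier is counted from the separated molecules, unless something else is named. In the calculation, from the methoxymethyl member to the 3-chlorophenyl member the barrier in electronic energy above the separated molecules at ωB97M-V/def2-TZVP//B3LYP-D3(BJ)/def2-SVP in the gas phase goes up by 1.9 kcal/mol, from 22.4 kcal/mol to 24.3 kcal/mol.

Now the transition states. For this part, by bond order is meant the Wiberg bond order in the IAO basis, at B3LYP-D3(BJ)/def2-SVP. Where do they sit on the path? In the calculation, the transition state is early in both members. The changed group stands on C3. The bond to ask about next is N6-C3, and then N9-N5 at the nitrile nitrogen. How far has each bond come in each member, and how evenly do the two change? On those counts, the two members are about the same in the mean share of their change in bond order that the two forming bonds have made, the share of its change in bond order that N6-C3 has made, the share of its change in bond order that N9-N5 has made and the synchronicity, all at the transition state.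

Where does the step end? The products are `CC(C)[n:6]1[n:8][n:9][n:5][c:3]1-c1cccc(Cl)c1` and `COC[c:3]1[n:5][n:9][n:8][n:6]1C(C)C`, and each keeps its group on C3. Between the two ends of the step, the reaction energy in electronic energy between the separate, relaxed molecules of the two sides at ωB97M-V/def2-TZVP//B3LYP-D3(BJ)/def2-SVP in the gas phase for the methoxymethyl member, -36.7 kcal/mol, is lower than that for the 3-chlorophenyl member, -34.3 kcal/mol.

The barrier can also be read at the level used for the geometries. The barrier in electronic energy above the separated molecules at B3LYP-D3(BJ)/def2-SVP in the gas phase for the methoxymethyl member, 16.1 kcal/mol, is lower than that for the 3-chlorophenyl member, 19.5 kcal/mol.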